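Look at what sits on the reacting atoms of this reaction, as drawn: `CCCC(C)(C)[C:4]#[CH:9].Cl[B:8](Cl)[Cl:3]>>CCCC(C)(C)/[C:4](=[CH:9]/[Cl:3])[B:8](Cl)Cl`. The step drawn here, read from left to right, is a haloboration of an alkyne, boron and the halogen adding to one side over four centres.

What do you see on the alkyne? It is a terminal one. C9 carries a single hydrogen, and C4 carries a quaternary carbon, which holds two methyl groups and a propyl chain. And the partner? It is boron trichloride, with B8 bonded to three chlorine atoms, and Cl3 is the one of the three that takes part in the change.

Which bonds form and which break? Two bonds form and one breaks. Boron joins the alkyne at C4, so the new bond C4-B8 forms. The halogen joins at the terminal carbon, so the new bond C9-Cl3 forms, and B8-Cl3 breaks. What becomes of the bond between the two alkyne carbons? C4-C9 is a triple bond in the alkyne and a double bond in the product.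

What does each reacting atom bear in the product? C4 bears boron and the quaternary carbon, C9 bears Cl3 and its hydrogen, and B8 bears C4 and two chlorine atoms.

In this class two molecules meet at the saddle point; its barriers here are measured from the separated molecules, at B3LYP-D3(BJ)/def2-SVP, on that level's own geometries and harmonic frequencies, each gas ideal at 1 atm, 298.15 K. Zero-point energy, thermal enthalpy and entropy all change on the way up; the first two changes, and minus the temperature times the third, make the electronic barrier a free energy of activation. The electronic barrier of this step, 12.9 kcal/mol, becomes 26.0 kcal/mol in free energy: the correction amounts to +13.1 kcal/mol. +12.9 kcal/mol is the entropy term by itself: where two molecules moved and turned freely, one unit does so at the saddle point, and the rest has become vibration. 59 steps counted for the class: a median correction of +12.3 kcal/mol, four in five between +10.4 kcal/mol and +13.9 kcal/mol; this step's correction lies inside that range. An estimate for a further step of the class: its electronic barrier and 12.3 kcal/mol on top, give or take 1.9 kcal/mol; at least four counted steps in five bear that out. Tried on this step: 12.9 kcal/mol and 12.3 kcal/mol add up to 25.2 kcal/mol; the calculation gives 26.0 kcal/mol: 0.8 kcal/mol off, inside the margin.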